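The question: for the step `c1n[c:6](C2CC2)[n:9][n:2][cH:8]1.COB(OC)[C:4]#[CH:3]>>COB(OC)[c:4]1[c:6](C2CC2)nc[cH:8][cH:3]1.[N:9]#[N:2]`, which bonds form and break, what does the transition state look like, and how high is the barrier?

Two bonds form, C8-C3 and C6-C4, and two break, C8-N2 and N9-C6. Partner A is `[cH:8]1cn[c:6](C2CC2)[n:9][n:2]1`, which bears N2, C6, C8 and N9, and partner B is `[CH:3]#[C:4]B(OC)OC`, which bears C3 and C4. The six-membered ring of partner A carries a cyclopropyl group on C6 and a hydrogen on C8, and N2 and N9 are bonded to each other between these two carbons. Partner B carries a dimethoxyboryl group on C4 and a hydrogen on C3. N2 and N9 leave as `N#N`, and the new six-membered ring of `COB(OC)[c:4]1[cH:3][cH:8]cn[c:6]1C1CC1` keeps the cyclopropyl group on C6, with the boron group on the neighbouring C4. So the pair C6 and C4 holds both substituents, while C8 and C3 each carry hydrogen. As drawn, from left to right, this step is a Diels-Alder reaction of a triazine or pyridazine with an alkyne in which dinitrogen leaves in the same kinetic step. From the saddle point the path followed at this level leads down to the aromatic ring and dinitrogen and passes the bicyclic adduct's geometry without stopping at a minimum.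

How long are the four bonds at the saddle point? The optimised structure, with a single imaginary frequency of 508i cm-1, has C8-C3 at 1.95 Å and C6-C4 at 2.40 Å and C8-N2 at 1.39 Å and N9-C6 at 1.39 Å at the transition state. The ring of partner A starts with a C8-N2 distance of 1.33 Å at the reactant end of the path and an N9-C6 distance of 1.34 Å. The new bonds end with a C8-C3 distance of 1.39 Å at the product end of the path and a C6-C4 distance of 1.42 Å.

Turning to bond orders, the bond orders are of Wiberg's kind, in the IAO basis, at B3LYP-D3(BJ)/def2-SVP. Which of the new bonds has come further, and do the two ring bonds keep pace? C8-C3 has covered 33% of the way to its product bond order at the transition state, and C6-C4 has covered 19% of the way to its product bond order. For the breaking bonds, C8-N2 has covered 19% of the way to its product bond order, and N9-C6 has covered 13% of the way to its product bond order. On average the four forming and breaking bonds stand at 21% of their change in bond order, and this is an early transition state.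

In what sequence do the bonds move along the path? Along the path C8-C3 changes before C8-N2, and along the path N9-C6 lags behind C6-C4. Along the path C8-N2 and N9-C6 change together. The path runs in two stages through a single transition state, with no minimum between them.

How high is the climb to this point? Unless something else is named, barriers are counted from the separated molecules and given in enthalpy, in the gas phase, at ωB97M-V/def2-TZVP//B3LYP-D3(BJ)/def2-SVP. The calculation gives a barrier that comes to 21.2 kcal/mol above the separated molecules, in enthalpy at ωB97M-V/def2-TZVP//B3LYP-D3(BJ)/def2-SVP in the gas phase.

What does it cost, in electronic energy, to bend each partner into shape? The electronic distortion energy of partner B at B3LYP-D3(BJ)/def2-SVP in the gas phase, 11.9 kcal/mol, is smaller than that of partner A, 22.6 kcal/mol. The two partners then meet with an electronic interaction energy of -18.8 kcal/mol between the two distorted partners at the transition state at B3LYP-D3(BJ)/def2-SVP in the gas phase. Which pairing of frontier orbitals has the narrower gap? The gap from the HOMO of partner B to the LUMO of partner A at B3LYP-D3(BJ)/def2-SVP, 5.6 eV, is smaller than the gap from the HOMO of partner A to the LUMO of partner B at B3LYP-D3(BJ)/def2-SVP, 6.0 eV.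

Where does the step end? The step closes with a reaction energy of -91.6 kcal/mol between the separate, relaxed molecules of the two sides, in enthalpy at ωB97M-V/def2-TZVP//B3LYP-D3(BJ)/def2-SVP in the gas phase.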